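I start with the drawing: `COC(=O)[N-:7]/[N+:1](C)=[N:6]/C.C[C:4]#[C:9]Br>>COC(=O)[N:7]1[N:1](C)[N:6](C)[C:9](Br)=[C:4]1C`. On the left stands a chain of three nitrogens. N7 is one end. It carries the methoxycarbonyl group and a formal negative charge. N1 is the middle. It carries a methyl group and a formal positive charge. N6 is the other end. It carries a methyl group and is double-bonded to N1. The second partner holds a carbon-carbon triple bond, C4-C9. C4 carries a methyl group. C9 carries the bromine.

The step drawn here, read from left to right, is a 1,3-dipolar cycloaddition of an azimine to an alkyne.

Now the right side. The product as drawn has a ring of five atoms. Three of them are nitrogens and two are carbons. Its members, in order around the ring, are N7, N1, N6, C9 and C4. The formal charges are gone. Nothing leaves: every atom on the left is also on the right. The three nitrogens stay linked in a row, N7 to N1 and N1 to N6. The bromine stays on C9. The methyl group stays on C4. The methoxycarbonyl group stays on N7.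

That settles which end meets which. N6 meets C9, and N7 meets C4. So two bonds form, N6-C9 and N7-C4. N6-N1 drops to a single bond. C4-C9 is drawn as a double bond in the product. Those two new bonds are the ones I track.

I need two conventions. For the bonds, by bond order is meant the Wiberg bond order in the IAO basis, by charge the IAO charge. For the energies, what follows is electronic energy at B3LYP-D3(BJ)/def2-SVP in the gas phase wherever nothing else is named, with each barrier counted from the complex of the two partners.

I look at N6 and C9, and at N7 and C4. In the calculation, 2% into the stretch of the path in which the bonds change, the electronic energy at B3LYP-D3(BJ)/def2-SVP in the gas phase stands at 9.9 kcal/mol above the complex of the two partners; N6-C9 is 2.67 Å long (bond order 0.06), N7-C4 is 2.61 Å long (0.06).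

Where does the transition state lie? The transition state comes at 42% of the stretch of the path in which the bonds change. Judged by how far the bond changes have come, the transition state is early.

How high is that transition state? The calculation gives a barrier in electronic energy above the complex of the two partners at B3LYP-D3(BJ)/def2-SVP in the gas phase that comes to 16.9 kcal/mol. Beside it stands a barrier in electronic energy above the complex of the two partners at ωB97M-V/def2-TZVP//B3LYP-D3(BJ)/def2-SVP in the gas phase that comes to 21.7 kcal/mol.

Do the two new bonds change together, or one after the other? At the transition state, N6-C9 and N7-C4 are about equally far along.

In how many stages does the path run? The path runs in one stage.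

Next I look at N6-C9 and N7-C4. On the computed path, 50% into the stretch of the path in which the bonds change, the electronic energy at B3LYP-D3(BJ)/def2-SVP in the gas phase stands at 16.2 kcal/mol above the complex of the two partners; N6-C9 is 2.07 Å long (bond order 0.42), N7-C4 is 2.15 Å long (0.36). The point at 50% of that stretch is not the path's end: its energy stands 67.0 kcal/mol above the minimum at the product end of the path. For the whole step, the calculation has a -50.8 kcal/mol reaction energy in electronic energy between the minima at the two ends of the path at B3LYP-D3(BJ)/def2-SVP in the gas phase.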